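Groups on the reacting atoms in `N#C[C:10]1=[C:4](C#N)[C@@:11]2(c3ncco3)[CH:1]=[CH:3][C@@H:7]1[CH2:9][CH2:2]2>>N#C[c:10]1[c:4](C#N)[c:11](-c2ncco2)[cH:1][cH:3][cH:7]1.[CH2:9]=[CH2:2]`: a cyano group on C10 and another on C4, an oxazole ring on C11, joined through the ring carbon between its nitrogen and oxygen, and one hydrogen each on C7, C1 and C3, with C9 and C2 as methylene carbons. The step drawn here, read from left to right, is a retro-Diels-Alder loss of an alkene from a bicyclooctadiene to an arene. The reactant has two bridgehead carbons, C11 and C7, joined by three two-carbon bridges. One bridge is C4 and C10, double-bonded as drawn and carrying both cyano groups. One is C1 and C3, also double-bonded as drawn and carrying hydrogens. The third is the saturated bridge of C2 and C9. The bridgeheads are different: C11 is quaternary, with the oxazole ring and no hydrogen, and C7 bears a hydrogen. Reading the connections off carefully: C4, C1 and C2 are the neighbours of C11, and C10, C3 and C9 are the neighbours of C7.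

Two bonds break: C11-C2 and C7-C9, the links between the saturated bridge and the bridgeheads. No new pair of atoms is joined; every other change is one of bond order between atoms already bonded. C9-C2 rises to a double bond. C11-C4, C11-C1, C10-C7 and C7-C3 each gain double-bond character. C4-C10 and C3-C1, drawn double in the reactant, lose that double-bond character in part.

New in `N#Cc1cccc(-c2ncco2)c1C#N` is the six-membered benzene ring made from the two unsaturated bridges and the two bridgeheads, with the two cyano groups and the oxazole ring on three neighbouring ring carbons. New in `C=C`, ethene, is the double bond between the two former methylene carbons, now a separate molecule.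

Counted from the reactant at its lowest located minimum; in this class one molecule passes through the saddle point; all at B3LYP-D3(BJ)/def2-SVP, geometries and harmonic frequencies too, as an ideal gas at 298.15 K and 1 atm. From electronic to Gibbs free energy a barrier adds three changes: zero-point energy, thermal enthalpy, and entropy times minus the temperature. In electronic energy 27.5 kcal/mol, in free energy 24.5 kcal/mol: this reaction's correction comes to -3.0 kcal/mol. By itself the entropy term is -0.7 kcal/mol: on one molecule's way to the saddle point, translation and nearly all rotation stay as they were. In the 113 reactions counted for this class the median correction is -3.0 kcal/mol, four in five from -3.4 kcal/mol to -2.7 kcal/mol; here it lies inside that range. What to try on a further reaction of the class: take off 3.0 kcal/mol, allow a margin of 0.4 kcal/mol; at least four cases in five stayed inside that. Here: 24.5 kcal/mol with the median correction, 24.5 kcal/mol by the calculation: 0.0 kcal/mol apart, inside the margin.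

How often such an estimate holds was counted on some computed cases of the class; for further cases it may hold less often.

B3LYP-D3(BJ)/def2-SVP puts this step's electronic barrier too low: on the same geometries ωB97M-V/def2-TZVP gives 35.1 kcal/mol.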